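A: On seeing `O/[CH:7]=[CH:9]\N[CH:2]=[CH2:8]` beside `O[C@@H:7]1[CH2:8][C@@H:2]2N[C@@H:9]21`, the forecaster thought at once of two carbon-carbon double bonds that would have to add to each other thermally within one molecule.

B: What do the drawn structures themselves say?

A: In the reactant a nitrogen atom links C9 and C2. C7 bears the hydroxyl group, and C8 is the methylene terminus. In the product C7-C8 forms and C9-C2 forms. Between the same two pictures, C7-C9 drops to a single bond and C2-C8 drops to a single bond. The four labelled carbons make a four-membered ring, and C9, C2 and the nitrogen make a three-membered ring that shares an edge with it.

B: And what did the forecaster build on that?

A: The forecaster reasoned that a face-to-face thermal addition of two ordinary double bonds should be electronically unfavourable. It thought that the short tether would force a near-parallel approach, so that the penalty would be paid without relief by twisting. The forecaster argued that the lone pairs on nitrogen and oxygen stabilise the two double bonds, and that this stabilisation would be lost as the carbons pyramidalise. A very high barrier was therefore expected.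

B: What about the look of the transition state?

A: The forecaster judged that the two small fused rings would make the product costly in energy. It reasoned that a transition state for such a step should look like the product, with both new bonds expected to be fairly short. The forecaster pictured C7 as rich in electrons and, mistakenly, C8 as poor in electrons (as the far carbon of an enamine, C8 is in fact rich in them), so it expected C7-C8 to be the more developed contact. It thought that C9-C2 would be somewhat the longer of the two.

B: Then the geometry at the saddle point.

A: The calculation gives lengths of 1.95 Å for C7-C8 and 2.07 Å for C9-C2 at the transition state. A word on definitions: charges are IAO charges and bond orders are Wiberg bond orders in the IAO basis, at B3LYP-D3(BJ)/def2-SVP on the data set's geometries. On how much each new bond has changed: C7-C8 has made 58% of its change in bond order at the transition state, and C9-C2 has made 43% of its change in bond order. The calculation also finds C7-C9 with a bond order of 1.28 and C2-C8 with a bond order of 1.35.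

B: Before any energy, what is the convention?

A: For what comes next, energies are given in electronic energy at B3LYP-D3/TZVP in the gas phase, unless something else is named, and a barrier is counted from the reactant as the data set optimised it on its own. The RGD1 data set reports no path followed from this saddle point at a DFT level; it assigned the saddle point to this reaction with a trained classifier; the energies, at B3LYP-D3/TZVP, are the set's own, and the bond orders and charges are ours, at B3LYP-D3(BJ)/def2-SVP on the set's geometries.

B: How high is the climb?

A: The calculation gives a barrier in electronic energy at B3LYP-D3/TZVP in the gas phase (above the reactant as the data set optimised it on its own) that comes to 62.5 kcal/mol. Between the two sides it gives a 19.9 kcal/mol reaction energy in electronic energy at B3LYP-D3/TZVP in the gas phase (between the molecules of the two sides, each as the data set optimised it on its own). For the way back it gives a reverse barrier in electronic energy at B3LYP-D3/TZVP in the gas phase (above the product as the data set optimised it on its own) that comes to 42.6 kcal/mol.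

B: Now item by item. The barrier?

A: On the barrier: the blind forecast of 58.0 kcal/mol for the barrier in electronic energy at B3LYP-D3/TZVP in the gas phase (above the reactant as the data set optimised it on its own) lies 4.5 kcal/mol under the calculated value.

B: The two new bonds?

A: On the bond to the methylene carbon: the blind forecast of 2.05 Å for C7-C8 at the transition state is 0.10 Å longer than the calculated value and counts as a hit. On the bond that closes the three-membered ring: the forecast of 2.15 Å for C9-C2 is 0.08 Å longer than the calculated value and counts as a hit.

B: And the position of the transition state?

A: On the position: the blind forecast that the transition state would be late does not hold: this is a central transition state.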